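The reaction as drawn is `C[S:5]Cc1cccc(F)c1.C#C[CH2:7][Br:4]>>C#C[CH2:7][S@@+:5](C)Cc1cccc(F)c1.[Br-:4]`. Sulfur S5 carries a methyl group and a benzyl group, and the ring of that benzyl group bears a fluorine meta to the benzylic carbon. C7 is a methylene carbon that holds Br4 and stands next to a carbon-carbon triple bond. Two neutral molecules stand on the left, and a sulfonium cation and a bromide anion stand on the right. Two bonds change: S5-C7 forms and C7-Br4 breaks.

The step drawn here, read from left to right, is a bimolecular alkylation of a sulfide by an alkyl halide to a sulfonium salt.

From these structures the forecaster reasoned that the triple bond beside C7 would lower the barrier relative to a plain primary alkyl bromide. Bromide should be a good leaving group. The forecaster expected the polar continuum to stabilise the developing charge separation. The sulfide should be a soft but only moderately strong nucleophile. The forecaster thought the ring fluorine would dull the sulfur lone pairs slightly. The forecaster concluded that the barrier should lie somewhat below that of a sulfide alkylation by methyl bromide.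

The forecaster reasoned that turning two neutral molecules into a cation and an anion would be strongly uphill in isolation. It expected the polar continuum to stabilise both ions substantially. It reasoned that the new sulfur-carbon bond would be stronger than the carbon-bromine bond lost. The step should therefore come out moderately downhill.

The next question is the height of the barrier. Energies are given in electronic energy at ωB97M-V/def2-TZVP//B3LYP-D3(BJ)/ma-def2-SVP (with p functions on hydrogen) in a conductor-like polarizable continuum model of acetonitrile, unless something else is named, and a barrier is counted from the separated molecules; the geometries were optimised in that medium too. For the saddle point between these two sides, the calculation arrives at a barrier of 17.0 kcal/mol in electronic energy above the separated molecules at ωB97M-V/def2-TZVP//B3LYP-D3(BJ)/ma-def2-SVP (with p functions on hydrogen) in a conductor-like polarizable continuum model of acetonitrile. Regarding this height, the blind forecast of 19.0 kcal/mol for the barrier in electronic energy above the separated molecules at ωB97M-V/def2-TZVP//B3LYP-D3(BJ)/ma-def2-SVP (with p functions on hydrogen) in a conductor-like polarizable continuum model of acetonitrile lies 2.0 kcal/mol over the calculated value and counts as a hit.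

A second question is how the number depends on the level of theory. With the saddle point and the minima on both sides kept as optimised at B3LYP-D3(BJ)/ma-def2-SVP (with p functions on hydrogen), the barrier in electronic energy above the separated molecules in a conductor-like polarizable continuum model of acetonitrile comes to 7.6 kcal/mol at B3LYP-D3(BJ)/ma-def2-SVP (with p functions on hydrogen), 11.9 kcal/mol at PBE0-D3(BJ)/def2-TZVP, 17.1 kcal/mol at ωB97X-D/def2-TZVP and 17.0 kcal/mol at ωB97M-V/def2-TZVP.

The last variable on hand is the medium, examined at the level of the geometry. Going from the gas phase to a conductor-like polarizable continuum model of dichloromethane at B3LYP-D3(BJ)/ma-def2-SVP (with p functions on hydrogen), both on the geometries optimised in a conductor-like polarizable continuum model of acetonitrile, in electronic energy, lowers the barrier, counted from the separated molecules, by 7.7 kcal/mol. In the same comparison, going from the gas phase to a conductor-like polarizable continuum model of acetonitrile at B3LYP-D3(BJ)/ma-def2-SVP (with p functions on hydrogen), both on the geometries optimised in a conductor-like polarizable continuum model of acetonitrile, in electronic energy, lowers the barrier, counted from the separated molecules, by 8.9 kcal/mol. For the third continuum, going from the gas phase to a conductor-like polarizable continuum model of water at B3LYP-D3(BJ)/ma-def2-SVP (with p functions on hydrogen), both on the geometries optimised in a conductor-like polarizable continuum model of acetonitrile, in electronic energy, lowers the barrier, counted from the separated molecules, by 9.1 kcal/mol.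

What remains is where the step leads. The path ends at a reaction energy of -10.0 kcal/mol in electronic energy between the minima at the two ends of the path at ωB97M-V/def2-TZVP//B3LYP-D3(BJ)/ma-def2-SVP (with p functions on hydrogen) in a conductor-like polarizable continuum model of acetonitrile. The geometry's own level gives a reaction energy of -9.9 kcal/mol in electronic energy between the minima at the two ends of the path at B3LYP-D3(BJ)/ma-def2-SVP (with p functions on hydrogen) in a conductor-like polarizable continuum model of acetonitrile. The separated species show a reaction energy of -5.4 kcal/mol in electronic energy between the separate, relaxed molecules of the two sides at ωB97M-V/def2-TZVP//B3LYP-D3(BJ)/ma-def2-SVP (with p functions on hydrogen) in a conductor-like polarizable continuum model of acetonitrile. The blind forecast of -8.0 kcal/mol for the reaction energy in electronic energy between the separate, relaxed molecules of the two sides at ωB97M-V/def2-TZVP//B3LYP-D3(BJ)/ma-def2-SVP (with p functions on hydrogen) in a conductor-like polarizable continuum model of acetonitrile lies 2.6 kcal/mol under the calculated value.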